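`C/[N:3]=[C:2](C)\[C:8](O)=[CH:7]\N`

The ring in which the bonds change at the saddle point holds four atoms, N3, C2, C8 and C7, and the step as drawn is `C/[N:3]=[C:2](C)\[C:8](O)=[CH:7]\N>>C[N:3]1[C:2](C)=[C:8](O)[CH:7]1N`. What changes in this step is this: a carbon-nitrogen bond forms, a carbon-carbon single bond becomes a double bond, a carbon-carbon double bond becomes a single bond and a carbon-nitrogen double bond becomes a single bond; the class of this step holds steps that start from one molecule, taken from a public data set and computed anew, that share one pattern of such changes with it. The class takes in which changing bonds share an atom and leaves out all else in a structure; in size the members go up to 9 non-hydrogen atoms. The reactant is an open chain in which N3 and C2 share a double bond, C2 and C8 a single bond, and C8 and C7 a double bond. N3, the imine nitrogen, bears a methyl group, and C2, the imine carbon, bears a second methyl group. C8 bears a hydroxyl group. C7, at the other end of the chain from N3, bears an amino group and one hydrogen. In the step, the new bond C7-N3 forms between the two chain ends. C2-N3 drops to a single bond, C8-C7 drops to a single bond, and C8-C2 rises to a double bond. The product holds a new four-membered ring, closed by C7-N3, whose one double bond lies between C2 and C8. N3 now bears three single bonds, to its methyl group, to C2 and to C7. C7 now bears four single bonds, to the amino group, its hydrogen, C8 and N3. The two barriers are taken from the minimum at the reactant end of the path; one level serves throughout, B3LYP-D3(BJ)/def2-SVP in the gas phase, for geometries and harmonic frequencies too; in this class one molecule passes through the saddle point. Vibrations keep half a quantum each even at absolute zero: the zero-point energy; its change on the way to the saddle point goes into the barrier. The electronic barrier of this step, 42.7 kcal/mol, becomes 41.0 kcal/mol with zero-point energy: the correction amounts to -1.7 kcal/mol. Among 212 steps of this class the correction runs from -2.0 kcal/mol to -0.8 kcal/mol in four cases of five, with -1.3 kcal/mol as its median; the step told here lies inside that range. On a further step of the class take 1.3 kcal/mol off the electronic barrier and keep a margin of 0.7 kcal/mol: that held in at least four of five counted steps. For this step the median correction gives 41.4 kcal/mol, the computed barrier 41.0 kcal/mol: a gap of 0.4 kcal/mol, inside the margin.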